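In `CC(C)[C:8]1=[CH:7][CH:4]=[CH:1][S:6][C:5]1(C)C>>CC(C)[C:8](/[CH:7]=[CH:4]\[CH:1]=[S:6])=[C:5](C)C`, the bond that has to be broken is S6-C5, and no bond has to be made between atoms that are unconnected in the reactant. As drawn, from left to right, this step is a six-electron ring opening of a 2H-thiopyran, in which the bond from sulfur to the saturated ring carbon breaks, to an open-chain thiocarbonyl compound with a cis middle double bond. The reactant has a six-membered ring, in which S6, C1, C4, C7, C8 and C5 are joined in that sequence and C5 closes back onto S6. Drawn double in this ring are C8-C7 and C4-C1. S6 carries no substituent and sits between C1 and C5. C5 is the ring carbon with two methyl groups, and it is bonded to C8, which carries an isopropyl group. C7, C4 and C1 each carry one hydrogen. In the open chain, S6-C1 rises to a double bond, and S6 is a terminal thiocarbonyl sulfur bound to C1 alone. C5-C8 rises to a double bond, which gives C5 a double bond to the carbon with the isopropyl group. C7-C4 rises to a double bond, while C8-C7 and C4-C1 each drop to a single bond. Barriers from the reactant at its lowest located minimum, in electronic energy, in the gas phase, on geometries optimised at B3LYP-D3(BJ)/def2-SVP. Between M06-2X/def2-TZVP and ωB97M-V/def2-TZVP this step's barrier moves by +1.5 kcal/mol: from 29.4 kcal/mol to 30.9 kcal/mol. Computed alike, 290 steps of its class show a median move of +1.2 kcal/mol; the middle eight tenths reach from +0.8 kcal/mol to +1.4 kcal/mol: this step lies over the upper end of that span. The ωB97M-V/def2-TZVP barrier of a next step computed alike is estimated from its M06-2X/def2-TZVP barrier by adding the class's median, and 0.4 kcal/mol is the allowance: it held in eight of ten or more of these steps. Two distances for this step: 1.5 kcal/mol between its barriers at M06-2X/def2-TZVP and at ωB97M-V/def2-TZVP as they stand, 0.3 kcal/mol once the median is added (30.6 kcal/mol): the latter is within the allowance; that allowance is the span's longer side from the median: a step can lie beyond the end nearer the median and within the allowance. This step is itself among the 290 steps counted.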